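`CC(=O)/[CH:6]=[CH:3]/[CH:7]=[CH2:2].FC[CH:5]=[O:8]`

The ring comes first. Six reacting atoms form it at the saddle point, C2, C7, C3, C6, O8 and C5, in this reaction: `CC(=O)/[CH:6]=[CH:3]/[CH:7]=[CH2:2].FC[CH:5]=[O:8]>>CC(=O)[C@H:6]1[CH:3]=[CH:7][CH2:2][C@H:5](CF)[O:8]1`. As drawn, from left to right, this step is a hetero-Diels-Alder reaction of a diene with a heterodienophile. I read the partners off the drawing. `[CH2:2]=[CH:7]/[CH:3]=[CH:6]/C(C)=O` is the diene, with C6, C3, C7 and C2 in a row and a carbonyl group on C6. `[O:8]=[CH:5]CF` brings the double bond C5-O8, with the fluoromethyl group on C5.

Now the bonds. Two bonds form: C2-C5 and C6-O8. C2-C7 drops to a single bond. C3-C6 drops to a single bond. C5-O8 drops to a single bond. C7-C3 rises to a double bond. That gives me the product `CC(=O)[C@H:6]1[CH:3]=[CH:7][CH2:2][C@H:5](CF)[O:8]1`. The transition state is exo. It is also s-cis: the non-reacting carbonyl group on C6 has its oxygen on the same side of its bond to C6 as the double bond C3-C6.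

I fix the geometry next. The saddle point and the minima on both sides were optimised at B3LYP-D3(BJ)/def2-SVP. Every other level is a single point on those geometries. What stays open? How high is the barrier? How far does that number differ from level to level? What is the reaction energy at each level? Here the level is B3LYP-D3(BJ)/def2-SVP in the gas phase, energies are told in electronic energy and a barrier is measured from the separated molecules, save where something else is named.

I take the shifts before the barriers. First stop: I change the basis set and leave the functional alone. With B3LYP-D3(BJ)/def2-SVP as the reference, B3LYP-D3(BJ)/def2-TZVP//B3LYP-D3(BJ)/def2-SVP gives a barrier, counted from the separated molecules, that is 4.6 kcal/mol higher, in electronic energy in the gas phase. Now I swap the functional and return to the basis set of the geometry's level. With B3LYP-D3(BJ)/def2-SVP as the reference, PBE0-D3(BJ)/def2-SVP//B3LYP-D3(BJ)/def2-SVP gives a barrier, counted from the separated molecules, that is 1.9 kcal/mol lower, in electronic energy in the gas phase. Same functional again, with the other basis set. With B3LYP-D3(BJ)/def2-SVP as the reference, PBE0-D3(BJ)/def2-TZVP//B3LYP-D3(BJ)/def2-SVP gives a barrier, counted from the separated molecules, that is 1.6 kcal/mol higher, in electronic energy in the gas phase. Two levels remain, each a new functional on that same basis set. With B3LYP-D3(BJ)/def2-SVP as the reference, M06-2X/def2-TZVP//B3LYP-D3(BJ)/def2-SVP gives a barrier, counted from the separated molecules, that is 5.9 kcal/mol higher, in electronic energy in the gas phase. One more to go. With B3LYP-D3(BJ)/def2-SVP as the reference, ωB97X-D/def2-TZVP//B3LYP-D3(BJ)/def2-SVP gives a barrier, counted from the separated molecules, that is 7.7 kcal/mol higher, in electronic energy in the gas phase.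

Now the barriers themselves, in the same order. The reference calculation gives an 18.2 kcal/mol barrier in electronic energy above the separated molecules at B3LYP-D3(BJ)/def2-SVP in the gas phase. The first single point yields a 22.8 kcal/mol barrier in electronic energy above the separated molecules at B3LYP-D3(BJ)/def2-TZVP//B3LYP-D3(BJ)/def2-SVP in the gas phase. The second has a 16.3 kcal/mol barrier in electronic energy above the separated molecules at PBE0-D3(BJ)/def2-SVP//B3LYP-D3(BJ)/def2-SVP in the gas phase. The third comes out with a 19.8 kcal/mol barrier in electronic energy above the separated molecules at PBE0-D3(BJ)/def2-TZVP//B3LYP-D3(BJ)/def2-SVP in the gas phase. The fourth shows a 24.1 kcal/mol barrier in electronic energy above the separated molecules at M06-2X/def2-TZVP//B3LYP-D3(BJ)/def2-SVP in the gas phase. I end the barriers with a 25.9 kcal/mol barrier in electronic energy above the separated molecules at ωB97X-D/def2-TZVP//B3LYP-D3(BJ)/def2-SVP in the gas phase.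

Now the reaction energies, in that order once more. I begin from a reaction energy of -27.0 kcal/mol in electronic energy between the separate, relaxed molecules of the two sides at B3LYP-D3(BJ)/def2-SVP in the gas phase. The first single point yields a reaction energy of -18.6 kcal/mol in electronic energy between the separate, relaxed molecules of the two sides at B3LYP-D3(BJ)/def2-TZVP//B3LYP-D3(BJ)/def2-SVP in the gas phase. The second has a reaction energy of -35.7 kcal/mol in electronic energy between the separate, relaxed molecules of the two sides at PBE0-D3(BJ)/def2-SVP//B3LYP-D3(BJ)/def2-SVP in the gas phase. The third comes out with a reaction energy of -29.1 kcal/mol in electronic energy between the separate, relaxed molecules of the two sides at PBE0-D3(BJ)/def2-TZVP//B3LYP-D3(BJ)/def2-SVP in the gas phase. The fourth shows a reaction energy of -28.4 kcal/mol in electronic energy between the separate, relaxed molecules of the two sides at M06-2X/def2-TZVP//B3LYP-D3(BJ)/def2-SVP in the gas phase. The fifth closes my list with a reaction energy of -25.6 kcal/mol in electronic energy between the separate, relaxed molecules of the two sides at ωB97X-D/def2-TZVP//B3LYP-D3(BJ)/def2-SVP in the gas phase.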